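What sits on and next to the reacting atoms? The step as drawn is `Fc1ccc([N+:6](=[CH2:1])[CH-:3]/[CH:10]=[CH:5]\[CH3:4])cc1>>Fc1ccc([N:6]([CH3:1])/[CH:3]=[CH:10]\[CH:5]=[CH2:4])cc1`.

C1 is a methylene carbon, double-bonded to N6. N6 bears the formal positive charge and a para-fluorophenyl group. At the far end of the chain, C4 is a methyl carbon on C5, and H4 is one of its three hydrogens. Between N6 and C5 stand C3, which bears the formal negative charge, and C10, and the double bond of the chain is C5-C10.

As drawn, from left to right, this step is a [1,6] shift of hydrogen from a methyl group, cis to the dipole on the far carbon of the vinyl group, to the methylene end of a vinyl azomethine ylide, giving an N-methyl-1-aminodiene.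

Which bonds change? H4-C4 breaks and H4-C1 forms, so one bond to hydrogen is lost and one is made. N6-C1 drops to a single bond, and C5-C10 drops to a single bond as well. C4-C5 rises to a double bond, and C10-C3 rises to a double bond.

What is new in the product? Both formal charges are gone. C1 is now a methyl carbon on neutral N6, C4 is a methylene end, and C3 begins a diene that runs through C10 and C5 to C4.

B3LYP-D3(BJ)/def2-SVP, gas phase, for energies, geometries and harmonic frequencies alike; in this class one molecule passes through the saddle point, and both barriers count from the reactant at its lowest located minimum. At absolute zero the vibrations still hold energy, the zero-point energy; its change up to the saddle point corrects the electronic barrier. This step's correction, -1.4 kcal/mol, is the barrier with zero-point energy, 3.9 kcal/mol, less the electronic barrier, 5.3 kcal/mol. The corrections of 127 counted steps of the class have a median of -1.6 kcal/mol; four fifths lie from -2.1 kcal/mol to -1.2 kcal/mol; the step told here lies inside that range. On a further step of the class take 1.6 kcal/mol off the electronic barrier and keep a margin of 0.5 kcal/mol: that held in at least four of five counted steps. For this step the median correction gives 3.7 kcal/mol, the computed barrier 3.9 kcal/mol: a gap of 0.2 kcal/mol, inside the margin.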